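What could the forecaster see, and what was hidden from it? Every number of the calculation was hidden. It saw the step as drawn: `C[N+:5](=[CH2:1])[N-:3]C(=O)C(F)(F)F.CO[C:4](C)=[CH2:9]>>CO[C@@:4]1(C)[CH2:1][N:5](C)[N:3](C(=O)C(F)(F)F)[CH2:9]1`.

As drawn, from left to right, this step is a 1,3-dipolar cycloaddition of an azomethine imine to an alkene.

Partner A is `[CH2:1]=[N+:5](C)[N-:3]C(=O)C(F)(F)F`, which bears C1, N3 and N5, and partner B is `[CH2:9]=[C:4](C)OC`, which bears C4 and C9.

What can be read off the drawing? C1 is the methylene end of partner A, doubly bonded to N5, which carries a methyl group and a formal plus charge. N3 carries the formal minus charge and the trifluoroacetyl group. Partner A thus offers three atoms in a row, C1, N5 and N3, and partner B offers two, C4 and C9. C4 bears a methoxy group and a methyl group, and C9 is a methylene end. The bonds C1-C4 and N3-C9 form. C1-N5 drops to a single bond, and C4-C9 drops to a single bond. The product as drawn holds a five-membered ring. In it, N5 keeps its methyl group and N3 keeps the trifluoroacetyl group.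

The forecaster reasoned that the methoxy group pushed electron density onto C9. It reasoned that the trifluoroacetyl group made C1 the more electrophilic site. The forecaster concluded that the natural pairing would join C1 with C9. It judged the electronic match of the drawn pairing to be poor. It expected a further cost at C4, which would become a quaternary carbon. The forecaster expected both effects to raise the barrier, and it guessed a figure for that barrier above the complex of the two partners. It reasoned that neither partner could stabilize a zwitterion in this orientation. It expected a central transition state. It guessed a length for each forming bond and expected C1-C4 to be the longer of the two.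

What has to be known first is the shape of the path, since a height means little until one knows what is being climbed. Along the path the bonds change in one stage. The saddle point shows a single imaginary frequency of 378i cm-1.

Which pair of frontier orbitals stands closer across the two partners? Partner B offers the HOMO of partner B at -6.1 eV at B3LYP-D3(BJ)/def2-SVP, and partner A offers the LUMO of partner A at -2.4 eV at B3LYP-D3(BJ)/def2-SVP. The gap from the HOMO of partner B to the LUMO of partner A at B3LYP-D3(BJ)/def2-SVP, 3.8 eV, is smaller than the gap from the HOMO of partner A to the LUMO of partner B at B3LYP-D3(BJ)/def2-SVP, 7.7 eV.

How high is the climb? The level is ωB97M-V/def2-TZVP//B3LYP-D3(BJ)/def2-SVP in the gas phase, the energies are given in electronic energy and a barrier is counted from the complex of the two partners, unless something else is named. Keeping the structures of the saddle point and of the minima on both sides as B3LYP-D3(BJ)/def2-SVP gave them, the barrier in electronic energy above the complex of the two partners in the gas phase is 19.2 kcal/mol at B3LYP-D3(BJ)/def2-SVP, 21.7 kcal/mol at B3LYP/6-31G(d), 17.5 kcal/mol at PBE0-D3(BJ)/def2-SVP, 21.5 kcal/mol at ωB97X-D/def2-SVP and 23.5 kcal/mol at ωB97M-V/def2-TZVP. The blind forecast of 20.0 kcal/mol for the barrier in electronic energy above the complex of the two partners at ωB97M-V/def2-TZVP//B3LYP-D3(BJ)/def2-SVP in the gas phase turned out 3.5 kcal/mol too low.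

And what lies at the far end of the path? The path ends with a reaction energy of -33.6 kcal/mol in electronic energy between the minima at the two ends of the path at ωB97M-V/def2-TZVP//B3LYP-D3(BJ)/def2-SVP in the gas phase.

What of a surrounding medium? The barrier, counted from the separated molecules, rises by 1.5 kcal/mol on the way from the gas phase into the SMD (solvation model based on density) continuum model of toluene, at B3LYP-D3(BJ)/def2-SVP, in electronic energy. The barrier, counted from the separated molecules, rises by 3.2 kcal/mol on the way from the gas phase into the SMD (solvation model based on density) continuum model of acetonitrile, at B3LYP-D3(BJ)/def2-SVP, in electronic energy.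

How close have the reacting ends come at the saddle point? Two distances have to be read, one at a time. The optimised structure has C1-C4 at 2.12 Å at the transition state. The forecast of 2.30 Å for C1-C4 turned out 0.18 Å too long. The same structure has N3-C9 at 2.24 Å. The forecast of 2.20 Å for N3-C9 turned out 0.04 Å too short, which counts as a hit. The guess that C1-C4 would be the longer forming bond does not hold: it is the shorter. What distances do these bonds reach in the finished ring? The ring closes with C1-C4 at 1.54 Å at the product end of the path and N3-C9 at 1.47 Å.

A distance alone leaves open how much of each change has happened, and for that another measure is needed. By bond order is meant the Wiberg bond order in the IAO basis, by charge the IAO charge, at B3LYP-D3(BJ)/def2-SVP. The saddle point has C1-C4 with a bond order of 0.40 at the transition state and N3-C9 with a bond order of 0.30. What of the two bonds that are being given up? Here the saddle point has C1-N5 with a bond order of 1.35 and C4-C9 with a bond order of 1.45.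

How far along the way does that place the forming bonds? C1-C4 has made 41% of its change in bond order, and N3-C9 has made 31% of its change in bond order. On average the two forming bonds stand at 36% of their change in bond order. The blind forecast that the transition state would be central does not hold: the transition state is early.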